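Question: which bonds change in the step below, what barrier does the calculation give it, and what margin belongs to a further step of its class?

In `COC(=O)[c:1]1[n:2][n:9][n:8](-c2ccoc2)[n:7]1>>COC(=O)[C:1]#[N+:7][N-:8]c1ccoc1.[N:2]#[N:9]`, a methyl ester group sits on C1 and a furan ring sits on N8, bonded through a ring carbon that has no bond to the furan oxygen. The step drawn here, read from left to right, is a loss of dinitrogen from a 2-substituted tetrazole to a nitrile imine.

The five-membered ring of the reactant holds C1 and four nitrogens in the sequence C1, N2, N9, N8, N7, with N8 the only ring nitrogen that bears a substituent. C1-N2 breaks, and N8-N9 breaks. N2 and N9 leave the ring as a unit and make up dinitrogen, drawn with a triple bond between them. The remaining chain runs from the ester carbonyl carbon to C1, N7, N8 and the furan ring. In this nitrile imine C1 is joined to N7 by a triple bond, N7 carries a formal positive charge and N8 a formal negative charge. C1 now has two neighbours, the ester carbon and N7, and N8 has two, N7 and the furan carbon.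

Every barrier is taken from the reactant at its lowest located minimum; the level is B3LYP-D3(BJ)/def2-SVP throughout, and the kind of energy is electronic; a solvent model enters by single points alone, on the geometries optimised in the gas phase. The barrier of this step is 35.4 kcal/mol in the gas phase, 38.8 kcal/mol in a conductor-like polarizable continuum model of acetonitrile, and the shift is +3.4 kcal/mol. Across the 274 steps counted in this class, the median shift of the barrier is +3.0 kcal/mol; eight of ten lie between +1.0 kcal/mol and +3.6 kcal/mol; this step belongs to those counted and lies within that span. Should a further step of the class come up, the estimate of the barrier in the conductor-like model of acetonitrile is the value in the gas phase plus 3.0 kcal/mol, in most cases within 2.0 kcal/mol (so far does the span reach from its median); the margin takes up the spread of the shift: how near a continuum model comes to a real solvent is another matter; with 2.0 kcal/mol of margin on 3.0 kcal/mol, eight cases of ten share the sign of the shift, while its size runs from +1.0 kcal/mol to +3.6 kcal/mol. On the present step 35.4 kcal/mol plus 3.0 kcal/mol comes out at 38.4 kcal/mol; computed in the conductor-like model of acetonitrile, the barrier is 38.8 kcal/mol, a distance of 0.4 kcal/mol, inside the margin; without the 3.0 kcal/mol of the rule the gap is 3.4 kcal/mol.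

How often such an estimate holds was counted on some computed cases of the class; for further cases it may hold less often.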